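`C/[N:9]=[C:2](\c1ccc(-c2ccccc2F)cc1)[N:5]=[N+:4]=[N-:7]`

Which bonds have to be made and broken among N9, C2, N5, N4 and N7 in `C/[N:9]=[C:2](\c1ccc(-c2ccccc2F)cc1)[N:5]=[N+:4]=[N-:7]>>C[n:9]1[c:2](-c2ccc(-c3ccccc3F)cc2)[n:5][n:4][n:7]1`?

The step drawn here, read from left to right, is an azide-tetrazole ring closure.

The bond to be made is N9-N7. It joins the two ends of a chain of five atoms: N9, C2, N5, N4, N7. Does any link of that chain have to be broken? None does. All four links of the chain as drawn in the reactant are still there in the product, and the new bond is added to them.

What does the reactant hold at these atoms? N9 carries a methyl group and is joined to C2 by a double bond. C2 carries two further groups, the azide nitrogen N5 and an aryl group. The azide group is a chain of three nitrogens: N5 on C2, N4 in the middle with a formal positive charge, and N7 at the end with a formal negative charge. N4-N7 is drawn as a double bond.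

What is the aryl group? It is a phenyl ring joined to C2, with a second ring in the para position. That second ring bears a fluorine ortho to the link between the two rings. No bond of either ring stands among those that change.

What is new in the product? It is a tetrazole: N9-N7 closes a five-membered ring of N9, C2, N5, N4 and N7. In the ring C2-N5 gains double-bond character, and N9-C2 and N5-N4 each drop to a single bond. The formal charges on N4 and N7 are gone. N9 now bears the methyl group, C2 and N7, and C2 bears the aryl group as a ring substituent.

Counted from the reactant at its lowest located minimum: electronic energies, gas phase, geometries from B3LYP-D3(BJ)/def2-SVP throughout.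

This step's barrier reads 13.0 kcal/mol at B3LYP-D3(BJ)/def2-SVP and 13.7 kcal/mol at B3LYP-D3(BJ)/def2-TZVP, a move by +0.7 kcal/mol.

The class's own record, 355 steps computed alike: a median move of -0.1 kcal/mol, eight of ten from -0.5 kcal/mol to +0.7 kcal/mol: this step lies at the upper edge of that span.

Between B3LYP-D3(BJ)/def2-SVP and B3LYP-D3(BJ)/def2-TZVP the class's median move is small, -0.1 kcal/mol: on a next step of this class computed alike it is the allowance that counts: 0.8 kcal/mol around the barrier at B3LYP-D3(BJ)/def2-SVP with the median added, as in eight of ten or more of these steps.

For this step the sum is 12.9 kcal/mol and the barrier at B3LYP-D3(BJ)/def2-TZVP 13.7 kcal/mol: 0.8 kcal/mol apart, within the allowance.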